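Bonds to track in `C[C:7]1=[CH:3][C@H:8](c2ccc(C(F)(F)F)cc2)[O:2]1>>C[C:7](/[CH:3]=[CH:8]/c1ccc(C(F)(F)F)cc1)=[O:2]`: O2-C8 breaks, O2-C7 rises to a double bond, C3-C8 rises to a double bond, and C7-C3 drops to a single bond. As drawn, from left to right, this step is a four-electron ring opening of a 2H-oxete.

Reactant, for my own later reference. It is a four-membered ring of one oxygen and three carbons, with one double bond inside the ring. Going round it: O2 is single-bonded to C7 and to C8, C7 is double-bonded to C3, and C3 is single-bonded to C8. C7 carries a methyl group and no hydrogen. C3 carries one hydrogen and has nothing beyond its two ring neighbours. C8 is the saturated ring carbon: it carries one hydrogen and an aryl ring, a phenyl with a trifluoromethyl group para to the point of attachment, and it is the stereocentre of the molecule as drawn. O2 has no partners beyond C7 and C8.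

Of the four bonds on my list, one is cut outright, and that is O2-C8. The other three remain as connections and change order. No bond forms between atoms that are unconnected in the reactant, and no hydrogen changes its atom.

The product is an open-chain enone. C7 is a ketone carbon with O2 as its carbonyl oxygen, C3 and C8 make up the new alkene, drawn trans, and C8 bears the aryl ring and a hydrogen with its stereocentre gone.

The geometries come from B3LYP-D3(BJ)/def2-SVP; the barriers, electronic energies in the gas phase, count from the reactant at its lowest located minimum. This step's barrier reads 18.7 kcal/mol at B3LYP-D3(BJ)/def2-SVP and 16.5 kcal/mol at B3LYP-D3(BJ)/def2-TZVP, a move by -2.2 kcal/mol. Over 206 steps of the class, computed alike, that change has a median of -1.8 kcal/mol; its middle eight tenths run from -2.4 kcal/mol to -1.3 kcal/mol: this step lies inside that span. In eight of ten or more of these steps the class's median, added to the barrier at B3LYP-D3(BJ)/def2-SVP, gave the barrier at B3LYP-D3(BJ)/def2-TZVP to within 0.6 kcal/mol: on a next step of the class computed alike allow for that much. For this step too the sum came within the allowance: 16.9 kcal/mol, 0.4 kcal/mol from its barrier at B3LYP-D3(BJ)/def2-TZVP.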